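Student: How much does the barrier of this step change from one level of theory to another?

Tutor: Let us begin with the two partners as drawn. In `[CH:6]#[N+:2][O-:3]`, C6 carries one hydrogen and is triply bonded to N2, which bears a formal positive charge. O3 is bonded to N2 and bears a formal negative charge. In `FC(F)(F)Oc1cccc([CH:7]=[O:8])c1`, C7 carries a hydrogen and a benzene ring, and O8 is doubly bonded to C7. That ring also holds a trifluoromethoxy group, meta to C7. The whole step reads `[CH:6]#[N+:2][O-:3].FC(F)(F)Oc1cccc([CH:7]=[O:8])c1>>FC(F)(F)Oc1cccc([C@@H:7]2[O:3][N:2]=[CH:6][O:8]2)c1`. The step drawn here, read from left to right, is a 1,3-dipolar cycloaddition of a nitrile oxide to a carbonyl group.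

Read the two sides against each other. C6-O8 forms and O3-C7 forms, so C7, O3, N2, C6 and O8 end up in a five-membered ring in the product. O8-C7 drops to a single bond, and C6-N2 is drawn triple on the left and double on the right. At the saddle point, the reacting atoms form a ring of five atoms.

The saddle point and the minima on both sides were optimised at B3LYP-D3(BJ)/def2-SVP, the geometry's own level. Both B3LYP/def2-SVP and B3LYP-D3(BJ)/def2-TZVP are single points on those geometries. So the questions are these. What does the dispersion term do to the barrier? What does the step to B3LYP-D3(BJ)/def2-TZVP do to it? How high is the barrier at each level, and what is the reaction energy?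

Unless something else is named, an energy here is an electronic energy at B3LYP-D3(BJ)/def2-SVP in the gas phase and a barrier is counted from the complex of the two partners. Start with the dispersion term: at B3LYP-D3(BJ)/def2-SVP, in electronic energy, the D3(BJ) dispersion term moves the barrier, counted from the complex of the two partners, by 0.4 kcal/mol: the two values count as about the same. Then the step to the other level: set against B3LYP-D3(BJ)/def2-SVP, B3LYP-D3(BJ)/def2-TZVP//B3LYP-D3(BJ)/def2-SVP moves the barrier, counted from the complex of the two partners, by 0.6 kcal/mol: the two values count as about the same; both barriers are in electronic energy in the gas phase.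

As for the barriers themselves, on the geometries optimised at B3LYP-D3(BJ)/def2-SVP, the saddle point's and those of the minima on both sides, the barrier in electronic energy above the complex of the two partners in the gas phase comes to 20.4 kcal/mol at B3LYP-D3(BJ)/def2-SVP, 20.0 kcal/mol at B3LYP/def2-SVP and 19.8 kcal/mol at B3LYP-D3(BJ)/def2-TZVP.

One question remains: what lies between the complex and the product? The step as a whole comes to a reaction energy of -19.9 kcal/mol at B3LYP-D3(BJ)/def2-SVP in the gas phase, in electronic energy, between the minima at the two ends of the path. Beside it stands a reaction energy of -21.1 kcal/mol at B3LYP/def2-SVP//B3LYP-D3(BJ)/def2-SVP in the gas phase, in electronic energy, between the minima at the two ends of the path. The third value is a reaction energy of -19.5 kcal/mol at B3LYP-D3(BJ)/def2-TZVP//B3LYP-D3(BJ)/def2-SVP in the gas phase, in electronic energy, between the minima at the two ends of the path. Outside that comparison, ωB97M-V/def2-TZVP, which benchmarks usually find more accurate, gives this step a reaction energy of -29.7 kcal/mol on the same geometries.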